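Bonds to make and break in `[N-:8]=[N+:7]=[O:1].CCCC[C:6]#[CH:4]>>CCCC[c:6]1[o:1][n:7][n:8][cH:4]1`, by label: O1-C6 and N8-C4 are new, and no pair of atoms bonded on the left is parted on the right.

As drawn, from left to right, this step is a 1,3-dipolar cycloaddition of nitrous oxide to an alkyne.

On the left, `[N-:8]=[N+:7]=[O:1]` is an open chain of three atoms: O1 is double-bonded to N7 and N7 is double-bonded to N8, with the formal plus charge on N7 and the formal minus charge on N8. Its partner `[CH:4]#[C:6]CCCC` is a terminal alkyne, with C6 triple-bonded to C4; C4 carries one hydrogen and C6 carries a straight butyl chain. On the right, `CCCC[c:6]1[cH:4][n:8][n:7][o:1]1` is a single neutral molecule with a five-membered ring, running O1, N7, N8, C4, C6 and back to O1. O1 is bonded to the chain-bearing carbon and N8 to the hydrogen-bearing one. The C6-C4 triple bond of the alkyne is a ring bond here, and the formal charges are absent.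

Each reaction energy is taken between the separate, relaxed molecules of the two sides; the geometries come from B3LYP-D3(BJ)/def2-SVP and stay the same at both levels; the comparison is of electronic energies in the gas phase. For this step the calculation gives a reaction energy of -46.4 kcal/mol at B3LYP-D3(BJ)/def2-SVP and of -41.0 kcal/mol at B3LYP-D3(BJ)/def2-TZVP, a shift of +5.4 kcal/mol. For this class (119 counted steps), shifts run from +5.3 kcal/mol to +6.3 kcal/mol in eight cases of ten, with a median of +5.8 kcal/mol; this step, one of those counted, lies inside that span. On a further step of the class, add 5.8 kcal/mol to the value at B3LYP-D3(BJ)/def2-SVP, and the result estimates that step's reaction energy at B3LYP-D3(BJ)/def2-TZVP, allowing 0.5 kcal/mol (how far that span reaches from its median); the margin tells how well the one level can stand in for the other in this class, not how accurate either is. Worked on this step, -46.4 kcal/mol plus 5.8 kcal/mol makes -40.6 kcal/mol, where B3LYP-D3(BJ)/def2-TZVP gives -41.0 kcal/mol; the difference, 0.4 kcal/mol, is inside the margin; without the median shift the two values lie 5.4 kcal/mol apart.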